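`CC(C)(c1ccc(O)c(C2CCCCC2)c1)c1cc(C2CCCCC2)c(OC[CH:1]=[CH2:2])[c:3]c1`

Exam question: how close are C3 and C2 at the transition state of this ring closure, and what is the barrier? As drawn, the reaction is `CC(C)(c1ccc(O)c(C2CCCCC2)c1)c1cc(C2CCCCC2)c(OC[CH:1]=[CH2:2])[c:3]c1>>CC(C)(c1ccc(O)c(C2CCCCC2)c1)c1cc(C2CCCCC2)c2[c:3](c1)[CH2:2][CH:1]CO2`. What happens here is an attack of an aryl radical on an allyl group that makes a six-membered ring.

The answer begins with the structures. In the reactant, C3 is an aromatic ring carbon that bears no hydrogen and carries the unpaired electron. Its ring neighbour on one side bears the oxygen of the allyloxy group. That oxygen is bonded to a methylene group, the methylene group is bonded to C1, and C1 is doubly bonded to the terminal carbon C2. The oxygen-bearing ring carbon has a cyclohexyl group as its other neighbour's substituent. Para to the oxygen stands a carbon with two methyl groups and a second aromatic ring, which bears a hydroxyl and a cyclohexyl group.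

One bond forms, C2-C3. C2-C1 drops to a single bond. The new ring holds C3, C2, C1, the methylene carbon, the oxygen and the oxygen-bearing ring carbon, and in the product C1 carries the unpaired electron.

What are the two distances at the saddle point? The computed structure has C2-C3 of length 2.34 Å at the saddle point, beside a C2-C1 length of 1.34 Å in the transition state. The reactant has C2-C1 measuring 1.32 Å at the reactant end. The product shows C2-C1 measuring 1.48 Å at the product end, and a C2-C3 distance of 1.51 Å at the path's end.

How large is the barrier, and where does the step finish? For the energies, values are gas-phase free energy (Grimme's treatment of low modes, 1 atm and 298 K), measured from the reactant-side minimum. A neural network potential named OrbMol v2 yielded geometries and energies. The computation yields a barrier of 7.9 kcal/mol. For the step as a whole, it finds a reaction energy of -36.9 kcal/mol from the first minimum to the last. The barrier belongs to one starting conformer. The potential was fitted to ωB97M-V/def2-TZVPD.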